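How high is the barrier of `[CH:3]#[N+:2][NH-:1].C[C:4]#[C:8]c1cccc(C#N)c1>>C[c:4]1[nH:1][n:2][cH:3][c:8]1-c1cccc(C#N)c1` at each level of theory, on the structures of a single optimisation?

At the saddle point the reacting atoms form a ring of five atoms: N1, N2, C3, C8 and C4. On one side of this ring stand the three atoms C3, N2 and N1, with the formal positive charge on N2 and the formal negative charge on N1. On the other side stand the two alkyne carbons: C4, which carries the methyl group, and C8, which carries the cyanophenyl ring. C3-C8 and N1-C4 are the two new bonds. The drawn product has the methyl group on C4, the cyanophenyl ring on C8 and a hydrogen on N1. As drawn, from left to right, this step is a 1,3-dipolar cycloaddition of a nitrile imine to an alkyne.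

The saddle point and the minima on both sides were optimised at B3LYP-D3(BJ)/def2-SVP in the gas phase, and every other level is a single point on those structures. What barrier does each level give? What reaction energy does each level give? How far does each barrier stand from that of the geometry's own level?

Unless something else is named, barriers are counted from the separated molecules and given in electronic energy, in the gas phase, at B3LYP-D3(BJ)/def2-SVP. The geometry's own level gives a 7.8 kcal/mol barrier in electronic energy above the separated molecules at B3LYP-D3(BJ)/def2-SVP in the gas phase. With the dispersion term removed, the same geometries give a 14.0 kcal/mol barrier in electronic energy above the separated molecules at B3LYP/def2-SVP//B3LYP-D3(BJ)/def2-SVP in the gas phase. A change of basis set alone brings a 10.0 kcal/mol barrier in electronic energy above the separated molecules at B3LYP-D3(BJ)/def2-TZVP//B3LYP-D3(BJ)/def2-SVP in the gas phase. Another functional with another basis set gives an 8.9 kcal/mol barrier in electronic energy above the separated molecules at M06-2X/6-31G(d)//B3LYP-D3(BJ)/def2-SVP in the gas phase. Next comes a 9.0 kcal/mol barrier in electronic energy above the separated molecules at PBE0-D3(BJ)/def2-TZVP//B3LYP-D3(BJ)/def2-SVP in the gas phase. The last single point yields a 10.9 kcal/mol barrier in electronic energy above the separated molecules at ωB97X-D/6-311+G(d,p)//B3LYP-D3(BJ)/def2-SVP in the gas phase.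

Now the reaction energies, in the same order of levels. The geometry's own level gives a reaction energy of -107.3 kcal/mol in electronic energy between the separate, relaxed molecules of the two sides at B3LYP-D3(BJ)/def2-SVP in the gas phase. With the dispersion term removed, the same geometries give a reaction energy of -100.3 kcal/mol in electronic energy between the separate, relaxed molecules of the two sides at B3LYP/def2-SVP//B3LYP-D3(BJ)/def2-SVP in the gas phase. The change of basis set brings a reaction energy of -99.4 kcal/mol in electronic energy between the separate, relaxed molecules of the two sides at B3LYP-D3(BJ)/def2-TZVP//B3LYP-D3(BJ)/def2-SVP in the gas phase. Then stands a reaction energy of -113.8 kcal/mol in electronic energy between the separate, relaxed molecules of the two sides at M06-2X/6-31G(d)//B3LYP-D3(BJ)/def2-SVP in the gas phase. Next comes a reaction energy of -111.6 kcal/mol in electronic energy between the separate, relaxed molecules of the two sides at PBE0-D3(BJ)/def2-TZVP//B3LYP-D3(BJ)/def2-SVP in the gas phase. The last single point yields a reaction energy of -110.4 kcal/mol in electronic energy between the separate, relaxed molecules of the two sides at ωB97X-D/6-311+G(d,p)//B3LYP-D3(BJ)/def2-SVP in the gas phase.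

Now the shifts of the barrier, level by level. For the dispersion term, at B3LYP-D3(BJ)/def2-SVP, in electronic energy, the D3(BJ) dispersion term lowers the barrier, counted from the separated molecules, by 6.2 kcal/mol. For the change of basis set, set against B3LYP-D3(BJ)/def2-SVP, B3LYP-D3(BJ)/def2-TZVP//B3LYP-D3(BJ)/def2-SVP raises the barrier, counted from the separated molecules, by 2.2 kcal/mol; both barriers are in electronic energy in the gas phase. For the next single point, set against B3LYP-D3(BJ)/def2-SVP, M06-2X/6-31G(d)//B3LYP-D3(BJ)/def2-SVP raises the barrier, counted from the separated molecules, by 1.1 kcal/mol; both barriers are in electronic energy in the gas phase. For the one behind it, set against B3LYP-D3(BJ)/def2-SVP, PBE0-D3(BJ)/def2-TZVP//B3LYP-D3(BJ)/def2-SVP raises the barrier, counted from the separated molecules, by 1.2 kcal/mol; both barriers are in electronic energy in the gas phase. For the last single point, set against B3LYP-D3(BJ)/def2-SVP, ωB97X-D/6-311+G(d,p)//B3LYP-D3(BJ)/def2-SVP raises the barrier, counted from the separated molecules, by 3.1 kcal/mol; both barriers are in electronic energy in the gas phase.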